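`c1coc([CH2:6][CH2:5][O:3][CH:8]=[O:2])n1`

Let me start with what is drawn. An oxazole ring sits on C6. C6 also carries H6 and is bonded to C5, a methylene carbon. C5 carries O3. O3 is the single-bonded oxygen of a formate group, and C8 is the carbon of that group, with O2 as its carbonyl oxygen. So H6 and O2 belong to one molecule, and a chain runs from one to the other through C6, C5, O3 and C8. Here is the reaction as drawn: `c1coc([CH2:6][CH2:5][O:3][CH:8]=[O:2])n1>>[OH:2][CH:8]=[O:3].c1coc([CH:6]=[CH2:5])n1`. The step drawn here, read from left to right, is an ester pyrolysis (syn elimination of an acid from a carboxylic or carbonic ester).

Now I list the changes. H6-O2 forms. H6-C6 breaks. C5-O3 breaks. C6-C5 rises to a double bond. O3-C8 rises to a double bond, and C8-O2 drops to a single bond. That leaves formic acid and a ring that bears a vinyl group. The reacting atoms form a ring of six atoms at the transition state.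

What should happen? The forecaster reasoned that the barrier should reflect two sigma bonds breaking in the same step. It expected the ring on C6 to trim that barrier a little through conjugation with the new double bond. The forecaster expected H6-C6 to change before H6-O2, with the hydrogen shift leading. All the changes should belong to one continuous stage with no intermediate. The forecaster reasoned that an endothermic step should put the transition state late.

I take the path now, from the reactant end. Barriers are counted from the minimum at the reactant end of the path; unless something else is named they are given in electronic energy, in the gas phase, at B3LYP-D3(BJ)/def2-SVP. The bond orders are of Wiberg's kind, in the IAO basis and the charges are IAO charges.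

Where does the transition state lie? The transition state lies at 47% of the stretch of the path in which the bonds change. At that point I look at H6 and C5-O3: at 47% of the stretch of the path in which the bonds change the electronic energy at B3LYP-D3(BJ)/def2-SVP in the gas phase is 43.8 kcal/mol above the minimum at the reactant end of the path, with H6-O2 at 1.21 Å (bond order 0.45), H6-C6 at 1.42 Å (0.37), C5-O3 at 1.84 Å (0.49).

Now the climb. Computed at the second level, it comes out as a 48.1 kcal/mol barrier in electronic energy above the minimum at the reactant end of the path at ωB97M-V/def2-TZVP//B3LYP-D3(BJ)/def2-SVP in the gas phase. Along the path itself, the calculation gives a 43.8 kcal/mol barrier in electronic energy above the minimum at the reactant end of the path at B3LYP-D3(BJ)/def2-SVP in the gas phase. The blind forecast of 42.0 kcal/mol for the barrier in electronic energy above the minimum at the reactant end of the path at B3LYP-D3(BJ)/def2-SVP in the gas phase came out 1.8 kcal/mol too low, which counts as a hit.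

How far along is the transition state? The blind forecast that the transition state would be late does not hold: judged by how far the bond changes have come at the transition state, 54% on average (under 40% early, over 60% late), the transition state is central; the per cent of the stretch says where it lies on the way, which is another measure.

Do the bonds change together or one after the other? Along the path H6-O2 and C5-O3 change together. I take the two bonds at H6 in turn. H6-C6 reaches half of its change at 44% of the stretch of the path in which the bonds change. H6-O2 reaches half of its change at 46% of that stretch. The sequence at H6: the blind forecast that H6-C6 would change before H6-O2 along the path stays open: the calculation does not settle it. The forecast that the path would run in one stage holds: the path has a single stage.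

I read H6-O2, H6-C6 and C5-O3 once more: at 95% of the stretch of the path in which the bonds change the electronic energy at B3LYP-D3(BJ)/def2-SVP in the gas phase is 24.1 kcal/mol above the minimum at the reactant end of the path, with H6-O2 at 0.98 Å (bond order 0.77), H6-C6 at 1.89 Å (0.06), C5-O3 at 2.23 Å (0.08). The point at 95% of that stretch is not the path's end: its energy stands 13.3 kcal/mol above the minimum at the product end of the path. In the calculation the step has a reaction energy of 10.8 kcal/mol in electronic energy between the minima at the two ends of the path at B3LYP-D3(BJ)/def2-SVP in the gas phase.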